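Look at what sits on and next to the reacting carbons in `C/[CH:5]=[CH:6]/[CH:1]=[CH2:2].O=C1OC[CH:3]=[CH:8]1>>C[C@@H:5]1[CH:6]=[CH:1][CH2:2][C@H:3]2COC(=O)[C@@H:8]12`. The step drawn here, read from left to right, is a Diels-Alder reaction. The diene is an open chain with two carbon-carbon double bonds, C5 to C6 and C1 to C2, joined through the single bond between C6 and C1. C2 is a bare methylene end, while C5 at the far end carries a methyl group and one hydrogen. The dienophile is a five-membered lactone whose carbon-carbon double bond lies between C3 and C8, each with one hydrogen. C8 is attached directly to the carbonyl carbon of the ester group; C3 is attached to the ring methylene, which carries the ring oxygen. C2-C3 forms and C5-C8 forms, linking the two ends of the diene to the dienophile. C1-C6 rises to a double bond, while C2-C1, C6-C5 and C3-C8 each drop to a single bond. The product has a new six-membered ring that shares C3 and C8 with the lactone. The saddle point of this step is exo, with the reacting atoms in a ring of six atoms. One level throughout, B3LYP-D3(BJ)/def2-SVP, gas phase, geometries and harmonic frequencies included; in this class two molecules meet at the saddle point; each barrier is taken from the separated molecules. To the electronic barrier is added the change in zero-point energy, the energy that a molecule's vibrations keep even at absolute zero. For this step the calculation gives 11.8 kcal/mol in electronic energy and 14.0 kcal/mol with zero-point energy: its correction is +2.2 kcal/mol. Counted over 3,922 of the class's steps, the correction has a median of +1.7 kcal/mol; the middle four fifths reach from +1.3 kcal/mol to +2.1 kcal/mol; the step told here lies over that range. The rule to carry over: electronic barrier plus 1.7 kcal/mol gives the barrier with zero-point energy, within 0.4 kcal/mol for at least four in five counted steps. The rule's answer for this step is 13.5 kcal/mol, the calculated barrier 14.0 kcal/mol; they part by 0.5 kcal/mol: outside the margin. This step's electronic barrier is better taken from ωB97M-V/def2-TZVP, which on the same geometries gives 19.1 kcal/mol.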